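What could the forecaster see? It had the two drawn molecules, the list of bonds that change, and the method to be used. It had no energy, no length and no bond order from the calculation.

The structures come first. Partner A is `O/[CH:6]=[CH:4]/[OH:2]`, which bears O2, C4, C6 and H2, and partner B is `[CH2:8]=[C:1](C)N`, which bears C1 and C8. The whole step reads `C[C:1](N)=[CH2:8].O/[CH:6]=[CH:4]/[OH:2]>>C[C:1](N)([CH3:8])[CH:6](O)[CH:4]=[O:2]`. The bond O2-H2 breaks. The bond C8-H2 forms, and so H2 moves from oxygen to the methylene end of partner B. The bond C1-C6 forms and joins the two molecules. The six reacting atoms H2, O2, C4, C6, C1 and C8 make up one ring at the transition state.

Where would the hydrogen stand? The forecaster reasoned that handing H2 to C8 would leave C1 with a growing positive charge. It reasoned that the amino group on C1 would steady that charge. The hydrogen transfer should therefore run in front of the carbon-carbon bond. The forecaster pictured H2 roughly midway between O2 and C8.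

How long would the carbon-carbon contact be? The forecaster thought that C1 would end up carrying four substituents other than hydrogen. It expected the approach of C6 to be hampered, so that the new bond should still be stretched at the saddle point.

How high would the barrier be? The forecaster argued that the amino group and the second hydroxyl group should help the step along. It held that a hydrogen transfer from an enol with no surrounding medium to assist would still be costly.

Where on the path would the transition state lie? The forecaster judged that a midway hydrogen and a stretched carbon-carbon contact in a step that should release energy would place it in the middle.

Now the geometry of the saddle point. The calculation gives 1.29 Å for C8-H2 and 2.63 Å for C1-C6 and 1.34 Å for O2-H2 at the transition state. For scale, it also gives a C8-H2 distance of 1.10 Å at the product end of the path and a C1-C6 distance of 1.57 Å.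

How far has each bond come? Here by bond order is meant the Wiberg bond order in the IAO basis, by charge the IAO charge, at B3LYP-D3(BJ)/def2-SVP. According to the calculation, C8-H2 has covered 55% of the way to its product bond order at the transition state, and C1-C6 has covered 16% of the way to its product bond order. On the sequence, along the path O2-H2 and C8-H2 change together, and along the path C1-C6 lags behind C8-H2.

What does the climb cost? A convention is needed: unless something else is named, an energy here is an electronic energy at ωB97M-V/def2-TZVP on geometries from B3LYP-D3(BJ)/def2-SVP in the gas phase, and a barrier is counted from the complex of the two partners. The calculation gives a barrier of 22.7 kcal/mol in electronic energy above the complex of the two partners at ωB97M-V/def2-TZVP//B3LYP-D3(BJ)/def2-SVP in the gas phase. For the step as a whole it gives a reaction energy of -26.0 kcal/mol in electronic energy between the minima at the two ends of the path at ωB97M-V/def2-TZVP//B3LYP-D3(BJ)/def2-SVP in the gas phase.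

The verdicts remain, one guess at a time. On the hydrogen: the blind forecast of 1.38 Å for C8-H2 at the transition state came out 0.09 Å too long, which counts as a hit. On the carbon-carbon contact: the forecast of 2.12 Å for C1-C6 came out 0.51 Å too short. On the place of the saddle point: the blind forecast that the transition state would be central holds: the transition state is central. On the energy: the blind forecast of 28.0 kcal/mol for the barrier in electronic energy above the complex of the two partners at ωB97M-V/def2-TZVP//B3LYP-D3(BJ)/def2-SVP in the gas phase came out 5.3 kcal/mol too high.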